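`CC[C:2]([C:3](C)=[CH2:5])=[CH2:4].FC(F)C[CH:9]=[O:1]`

C2 carries an ethyl group and C3 a methyl group; these are the two inner carbons of the diene, and its outer ends, C4 and C5, are bare methylene carbons. The aldehyde carbon C9 bears one hydrogen and a two-carbon chain ending in two fluorines, and O1 is its carbonyl oxygen. The step as drawn: `CC[C:2]([C:3](C)=[CH2:5])=[CH2:4].FC(F)C[CH:9]=[O:1]>>CC[C:2]1=[C:3](C)[CH2:5][O:1][C@@H:9](CC(F)F)[CH2:4]1`. The step drawn here, read from left to right, is a hetero-Diels-Alder reaction of a diene with a heterodienophile. Reading the two sides: C4-C9 is a new bond, C5-O1 is a new bond, C2-C3 rises to a double bond, and C9-O1 drops to a single bond. C4-C2 and C3-C5 each drop to a single bond as well. The ring drawn in the product has six atoms.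

The forecaster reasoned that the two fluorines should lower the empty orbital of the carbonyl and leave it readier to accept electrons from the alkyl-bearing diene. It reasoned that a carbonyl partner should still be sluggish with an unactivated diene and no Lewis acid. The forecaster argued that the strong carbon-oxygen pi bond would be the costly part of the climb. For the whole step, it reasoned that two pi bonds would be traded for two sigma bonds. The forecaster expected an exothermic step, and it expected less release than in all-carbon cases because the carbonyl pi bond would be hard to give up.

Now the height of the climb. Here the level is ωB97M-V/def2-TZVP//B3LYP-D3(BJ)/def2-SVP in the gas phase, energies are told in electronic energy and a barrier is measured from the separated molecules, save where something else is named. The calculation arrives at a 24.0 kcal/mol barrier at ωB97M-V/def2-TZVP//B3LYP-D3(BJ)/def2-SVP in the gas phase, in electronic energy, above the separated molecules. The blind forecast of 26.0 kcal/mol for the barrier in electronic energy above the separated molecules at ωB97M-V/def2-TZVP//B3LYP-D3(BJ)/def2-SVP in the gas phase came out 2.0 kcal/mol too high, which counts as a hit.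

Same saddle point, other kinds of energy. With zero-point energy it shows a 25.8 kcal/mol barrier at ωB97M-V/def2-TZVP//B3LYP-D3(BJ)/def2-SVP in the gas phase, in electronic energy with zero-point energy, above the separated molecules. Enthalpy brings a 25.1 kcal/mol barrier at ωB97M-V/def2-TZVP//B3LYP-D3(BJ)/def2-SVP in the gas phase, in enthalpy, above the separated molecules. Free energy brings a 39.5 kcal/mol barrier at ωB97M-V/def2-TZVP//B3LYP-D3(BJ)/def2-SVP in the gas phase, in free energy (harmonic, 1 atm), above the separated molecules. The low-mode treatment yields a 40.0 kcal/mol barrier at ωB97M-V/def2-TZVP//B3LYP-D3(BJ)/def2-SVP in the gas phase, in free energy (low modes after Grimme, 1 atm), above the separated molecules.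

The standard state says at which reference amount a free energy is quoted: for dissolved molecules a concentration of unit molarity, for a gas a fixed pressure. Moving to the molar reference, the harmonic treatment shows a 37.6 kcal/mol barrier at ωB97M-V/def2-TZVP//B3LYP-D3(BJ)/def2-SVP in the gas phase, in free energy (harmonic, 1 M), above the separated molecules. The low-mode treatment on that reference comes to a 38.1 kcal/mol barrier at ωB97M-V/def2-TZVP//B3LYP-D3(BJ)/def2-SVP in the gas phase, in free energy (low modes after Grimme, 1 M), above the separated molecules.

Next, the zero of the count. The calculation also has a 27.9 kcal/mol barrier at ωB97M-V/def2-TZVP//B3LYP-D3(BJ)/def2-SVP in the gas phase, in electronic energy, above the complex of the two partners. The free energy from that complex, low modes treated and molar reference taken, comes to a 31.4 kcal/mol barrier at ωB97M-V/def2-TZVP//B3LYP-D3(BJ)/def2-SVP in the gas phase, in free energy (low modes after Grimme, 1 M), above the complex of the two partners.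

Last, where the step leads. The path ends with a reaction energy of -22.0 kcal/mol at ωB97M-V/def2-TZVP//B3LYP-D3(BJ)/def2-SVP in the gas phase, in electronic energy, between the minima at the two ends of the path. The geometry level has a reaction energy of -21.3 kcal/mol at B3LYP-D3(BJ)/def2-SVP in the gas phase, in electronic energy, between the minima at the two ends of the path. The separated sides show a reaction energy of -31.5 kcal/mol at ωB97M-V/def2-TZVP//B3LYP-D3(BJ)/def2-SVP in the gas phase, in electronic energy, between the separate, relaxed molecules of the two sides. The blind forecast of -22.0 kcal/mol for the reaction energy in electronic energy between the separate, relaxed molecules of the two sides at ωB97M-V/def2-TZVP//B3LYP-D3(BJ)/def2-SVP in the gas phase came out 9.5 kcal/mol too high.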